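Which bonds have to be made and broken in `C[S:8][O:7][CH2:6][C:3]#[C:4]c1ccccc1Cl>>C[S@@:8](=[O:7])[C:4](c1ccccc1Cl)=[C:3]=[CH2:6]`, and what is each molecule on its side of the arrow?

The step drawn here, read from left to right, is a [2,3]-sigmatropic rearrangement of a propargylic sulfenate to an allenyl sulfoxide. C4-S8 is the new bond on the product side, and C6-O7 is the bond that is gone. In the reactant, S8 carries a methyl group and a single bond to O7, and O7 is joined to the methylene carbon C6. C6 is attached to C3, and C3 and C4 are the two carbons of the triple bond. C4 carries the aryl group, a benzene ring with a chlorine on the ring carbon next to the point of attachment. In the product, S8 is bonded to the methyl group, to O7 and to C4, and it is a stereocentre, drawn with one definite configuration. O7-S8 rises to a double bond, and O7 is a terminal oxygen with S8 as its one partner. C4-C3 is a triple bond in the reactant and a double bond in the product. C3-C6 rises to a double bond. C3 stands in the middle of the allene with two double bonds, C6 is its methylene end, and C4 is the other end, bearing the aryl group and the sulfur.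

A reaction energy is the difference between the reactant and the product, each at its lowest located minimum; the geometries come from B3LYP-D3(BJ)/def2-SVP and stay the same at both levels; electronic energies in the gas phase are used throughout. From B3LYP-D3(BJ)/def2-SVP to B3LYP-D3(BJ)/def2-TZVP this step's reaction energy goes from 6.8 kcal/mol to -5.6 kcal/mol: a shift of -12.4 kcal/mol; the reaction energy's sign turns between the two levels. For this class (89 counted steps), the same change of level shifts the reaction energy by -11.8 kcal/mol in the median, by -12.8 kcal/mol to -11.3 kcal/mol in eight of ten; this step is among those counted and lies inside that span. As to a further step of the class, the reaction energy at B3LYP-D3(BJ)/def2-TZVP is estimated as the one at B3LYP-D3(BJ)/def2-SVP less 11.8 kcal/mol, with a margin of 1.0 kcal/mol (how far the span above reaches from its median); the margin is on the shift between the two levels alone, not on how accurate either level is. For this step the rule yields 6.8 kcal/mol less 11.8 kcal/mol, that is -5.0 kcal/mol; at B3LYP-D3(BJ)/def2-TZVP the calculation gives -5.6 kcal/mol, a gap of 0.6 kcal/mol, inside the margin.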